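`[H]/N=[C:4](\C)[N+:1](=[C:6](C)C)[CH-:5]C`

C5-C4 has to form and C4-N1 has to break in this reaction as drawn: `[H]/N=[C:4](\C)[N+:1](=[C:6](C)C)[CH-:5]C>>[H]/N=[C:4](\C)[CH:5](C)[N:1]=[C:6](C)C`. Sorted by what happens to the bonds, this step stands with steps that start from one molecule, from a public data set, recomputed alike, in which likewise a carbon-carbon bond forms and a carbon-nitrogen bond breaks. Membership goes by the changing bonds and by which of them share an atom, not by what else the molecule bears; the largest member has 10 non-hydrogen atoms.

What is the reactant? It is one open-chain molecule with opposite formal charges on neighbouring atoms: N1 bears the plus charge and C5 the minus charge. N1 has three carbon neighbours, C4, C5 and C6, and its bond to C6 is drawn double.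

What sits at the reacting atoms? C5 carries one hydrogen and one methyl group. C4 carries one methyl group and a double bond to a nitrogen that bears one hydrogen. C6 carries two methyl groups.

Where does C4 end up? It is handed from N1 to C5 in the same step, and at the saddle point three of the four labelled atoms form a ring, with the fourth outside it.

What is new in the product? The C5-C4 bond is new, and the formal charges are gone. C5 is now a neutral carbon bearing C4, N1, its methyl group and its hydrogen, and N1 is a neutral nitrogen bonded to C5 and C6 alone.

Counted from the minimum at the reactant end of the path: electronic energies, gas phase, geometries from B3LYP-D3(BJ)/def2-SVP throughout. -0.4 kcal/mol: by so much this step's barrier moves from M06-2X/def2-TZVP, 20.9 kcal/mol, to ωB97M-V/def2-TZVP, 20.5 kcal/mol. Over 155 steps of the class, computed alike, that change has a median of -0.4 kcal/mol; its middle eight tenths run from -1.3 kcal/mol to +1.2 kcal/mol: this step lies inside that span. A small median move, -0.4 kcal/mol: the allowance is what to mind; for a next step computed alike expect the barrier at ωB97M-V/def2-TZVP within 1.6 kcal/mol of its barrier at M06-2X/def2-TZVP plus the class's median: the sum lay that near in eight of ten or more of the steps counted. With nothing added this step's barriers at M06-2X/def2-TZVP and at ωB97M-V/def2-TZVP lie 0.4 kcal/mol apart; the class's median added gives a sum of 20.5 kcal/mol, 0.0 kcal/mol away: within the allowance. This step belongs to the 155 steps counted.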